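The step to work through: `CO[C:8]([CH:7]=[CH2:2])=[CH2:4].C/[N:5]=[CH:9]/C1CC1>>CO[C:8]1=[CH:7][CH2:2][N:5](C)[C@@H:9](C2CC2)[CH2:4]1`.

The forecaster reasoned that the methoxy group on C8 would push electron density onto C4. It reasoned that C4 would then be the nucleophilic end of its molecule. It also reasoned that nitrogen would draw density away from C9, the electrophilic end of the imine. Those two ends should meet first.

As drawn, from left to right, this step is a hetero-Diels-Alder reaction of a diene with a heterodienophile.

Reading the drawing before going on: two bonds form, C4-C9 and C2-N5. The product ring has six atoms: C8, C7, C2, N5, C9 and C4. C8-C7 rises to a double bond, and the methoxy group stays on C8. C4-C8, C7-C2 and C9-N5 each drop to a single bond. N5 keeps its methyl group and C9 keeps its cyclopropyl group.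

Back to the forecast and its barrier. The forecaster reasoned that the imine lacked an electron-withdrawing group on nitrogen and that the cyclopropyl group was mildly donating. The imine should therefore be only a modest electrophile. Two molecules joining should also lose translational and rotational freedom. The forecaster judged that both points would push the barrier up.

For the geometry, the forecaster expected C4-C9 to be partly formed at the saddle point. It expected C2-N5 to be considerably longer and scarcely begun. The forecaster pictured one bond as partly made and the other as barely started, with part of the diene's conjugation gone. It concluded that the transition state would be central.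

Now the calculation, beginning with who is who. Partner A is `[CH2:2]=[CH:7][C:8](=[CH2:4])OC`, which bears C2, C4, C7 and C8, and partner B is `C/[N:5]=[CH:9]/C1CC1`, which bears N5 and C9.

How high is the climb from the two separated molecules? Unless the sentence names something else, read every energy as electronic energy at ωB97M-V/def2-TZVP on geometries from B3LYP-D3(BJ)/def2-SVP in the gas phase and every barrier as measured from the separated molecules. One set of structures, the saddle point and the minima on both sides as optimised at B3LYP-D3(BJ)/def2-SVP, gives a barrier in electronic energy above the separated molecules in the gas phase of 19.9 kcal/mol at B3LYP-D3(BJ)/def2-SVP, 17.5 kcal/mol at PBE0-D3(BJ)/def2-SVP, 20.6 kcal/mol at PBE0-D3(BJ)/def2-TZVP, 22.4 kcal/mol at ωB97X-D/def2-SVP and 25.8 kcal/mol at ωB97M-V/def2-TZVP. The blind forecast of 27.0 kcal/mol for the barrier in electronic energy above the separated molecules at ωB97M-V/def2-TZVP//B3LYP-D3(BJ)/def2-SVP in the gas phase was 1.2 kcal/mol too high, which counts as a hit. The whole step comes with a -33.0 kcal/mol reaction energy between the separate, relaxed molecules of the two sides, in electronic energy at ωB97M-V/def2-TZVP//B3LYP-D3(BJ)/def2-SVP in the gas phase.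

What does the saddle point ask of each molecule? The first cost is 22.9 kcal/mol of electronic energy to distort partner A into its transition-state shape at B3LYP-D3(BJ)/def2-SVP in the gas phase. The second cost is 5.8 kcal/mol of electronic energy to distort partner B into its transition-state shape at B3LYP-D3(BJ)/def2-SVP in the gas phase. Against these stands an electronic interaction energy of -8.7 kcal/mol between the two distorted partners at the transition state at B3LYP-D3(BJ)/def2-SVP in the gas phase.

Frontier orbitals next. Partner A brings the HOMO of partner A at -6.0 eV at B3LYP-D3(BJ)/def2-SVP and the LUMO of partner A at -0.8 eV at B3LYP-D3(BJ)/def2-SVP. Partner B brings the HOMO of partner B at -6.7 eV at B3LYP-D3(BJ)/def2-SVP and the LUMO of partner B at 0.1 eV at B3LYP-D3(BJ)/def2-SVP. Read across the two molecules, the gap from the HOMO of partner A to the LUMO of partner B at B3LYP-D3(BJ)/def2-SVP, 6.1 eV, and the gap from the HOMO of partner B to the LUMO of partner A at B3LYP-D3(BJ)/def2-SVP, 5.9 eV, are about the same.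

On to the geometry of the saddle point: the reacting atoms form a ring of six atoms, and the arrangement is exo. The optimised structure has C4-C9 at 2.61 Å at the transition state. The forecast of 2.05 Å for C4-C9 was 0.56 Å too short. That bond ends the path with C4-C9 at 1.54 Å at the product end of the path.

The nitrogen side needs the same look. Here the optimised structure has C2-N5 at 1.81 Å at the transition state. The forecast of 2.55 Å for C2-N5 was 0.74 Å too long. The path closes this bond with C2-N5 at 1.47 Å at the product end of the path.

Lengths alone leave the electrons out, so bond orders and charges come next. The charges are IAO charges and the bond orders are of Wiberg's kind, in the IAO basis, at B3LYP-D3(BJ)/def2-SVP. Between the two molecules, partner B has given up 0.11 e of charge at the transition state, and partner A has taken up 0.11 e of charge at the transition state.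

Inside partner A, the saddle point carries a bond order of 1.29 for C8-C7 at the transition state, a bond order of 1.51 for C4-C8 and a bond order of 1.34 for C7-C2. In partner B there is a bond order of 1.55 for C9-N5.

How far have the two forming bonds come? The bond order of C2-N5 at the transition state, 0.57, is larger than that of C4-C9, 0.22. C4-C9 has made 22% of its change in bond order at the transition state. C2-N5 has made 57% of its change in bond order. The two forming bonds have made 40% of their change in bond order on average. The blind forecast that the transition state would be central does not hold: the transition state is early.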